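`C[C@@H](c1ccc(Cl)cc1)[CH:6]=[O+:5][BH-:3](C)C`

Two methyl groups and the hydrogen H3 sit on the boron B3, which carries a formal negative charge. B3 is bound to the oxygen O5, which carries a formal positive charge and is double-bonded to C6. C6 bears one hydrogen of its own. Next to it stands a stereocentre with a hydrogen, a methyl group and a chlorophenyl ring.

The step as drawn is `C[C@@H](c1ccc(Cl)cc1)[CH:6]=[O+:5][BH-:3](C)C>>C[C@@H](c1ccc(Cl)cc1)[CH2:6][O:5][B:3](C)C`. H3 leaves B3 and ends up on C6: H3-C6 forms and B3-H3 breaks. C6-O5 drops to a single bond, and both formal charges are gone from the product. The step drawn here, read from left to right, is a hydride shift from boron to carbon in the Lewis adduct of a borane and a carbonyl compound.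

How high is the barrier to this move of H3? From which point on the energy surface is it counted, and what happens to the number when the method changes on the same geometries?

What follows is electronic energy at ωB97M-V/def2-TZVP on geometries from B3LYP-D3(BJ)/def2-SVP in the gas phase wherever nothing else is named, with each barrier counted from the reactant at its lowest located minimum. For the shift of H3 the calculation finds an 11.5 kcal/mol barrier in electronic energy above the reactant at its lowest located minimum at ωB97M-V/def2-TZVP//B3LYP-D3(BJ)/def2-SVP in the gas phase.

Is there another place to begin the count? The path has a minimum of its own at the reactant end, and this gives a second starting point. Counted from there, the same saddle point stands at a 10.1 kcal/mol barrier in electronic energy above the minimum at the reactant end of the path at ωB97M-V/def2-TZVP//B3LYP-D3(BJ)/def2-SVP in the gas phase.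

Now the method. The barrier in electronic energy above the reactant at its lowest located minimum in the gas phase, always with the saddle point and the minima on both sides as optimised at B3LYP-D3(BJ)/def2-SVP, comes to 12.4 kcal/mol at B3LYP-D3(BJ)/def2-SVP, 11.5 kcal/mol at M06-2X/6-311+G(d,p), 11.5 kcal/mol at ωB97X-D/def2-TZVP and 11.5 kcal/mol at ωB97M-V/def2-TZVP.

How far does each of the other functionals stand from the level of the geometry? Set against B3LYP-D3(BJ)/def2-SVP, M06-2X/6-311+G(d,p)//B3LYP-D3(BJ)/def2-SVP moves the barrier, counted from the reactant at its lowest located minimum, by 0.9 kcal/mol, which counts as about the same, both in electronic energy in the gas phase. For the remaining functional on the same geometries, set against B3LYP-D3(BJ)/def2-SVP, ωB97X-D/def2-TZVP//B3LYP-D3(BJ)/def2-SVP moves the barrier, counted from the reactant at its lowest located minimum, by 0.8 kcal/mol, which counts as about the same, both in electronic energy in the gas phase.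

Where does the step lead? The product is `C[B:3](C)[O:5][CH2:6][C@@H](C)c1ccc(Cl)cc1`, in which the boron has three neighbours and C6 carries two hydrogens. The step shows a reaction energy of -48.7 kcal/mol in electronic energy between the minima at the two ends of the path at B3LYP-D3(BJ)/def2-SVP in the gas phase. The path has a reaction energy of -48.9 kcal/mol in electronic energy between the minima at the two ends of the path at ωB97M-V/def2-TZVP//B3LYP-D3(BJ)/def2-SVP in the gas phase.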